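The forecaster judged from `C=C/[CH:9]=[N+:3](\C)[CH2-:8].C/[CH:4]=[CH:7]/OC(F)(F)F>>C=C[C@H:9]1[N:3](C)[CH2:8][C@@H:4](C)[C@@H:7]1OC(F)(F)F` that the alkene was not strongly activated. The step drawn here, read from left to right, is a 1,3-dipolar cycloaddition of an azomethine ylide to an alkene. Partner A is `C=C/[CH:9]=[N+:3](/[CH2-:8])C`, which bears N3, C8 and C9, and partner B is `C/[CH:4]=[CH:7]/OC(F)(F)F`, which bears C4 and C7.

Let us read the drawing at the board before we go on. C9 carries the vinyl group, C8 is a methylene end, and N3 carries a methyl group and stands between them. In partner B, the double bond joins C7, which carries the trifluoromethoxy group, to C4, which carries a methyl group. We draw two new bonds, C9-C7 and C8-C4, and the product has a five-membered ring of N3, C8, C4, C7 and C9.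

Now we follow the reasoning from there. The forecaster reasoned that the trifluoromethoxy group pulled electrons by induction and pushed some back through oxygen. The methyl group on C4 was thought to be a weak donor. The forecaster judged the orbital gap to be moderate. The barrier should then be higher than with a strongly accepting alkene and lower than with a plain alkyl-substituted one.

Then the forecaster argued that C8 was the more exposed and more carbanionic end of the ylide. The forecaster reasoned that the oxygen on C7 polarized the double bond toward C4, and mistakenly took this to give C4 the larger empty-orbital coefficient, though such polarization gives C4 the larger filled-orbital coefficient instead. On that premise, the pairing of C8 with C4 should give the shorter of the two new bonds. The forecaster expected C9-C7 to be the longer one, since it joined the vinyl-bearing carbon to the oxygen-bearing carbon. The forecaster concluded that the ring would still be open at the saddle point, and that the transition state would be early.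

We clear a corner of the board and turn to the calculation, geometry first. The path has a single stage. Its saddle point has a single imaginary frequency of 346i cm-1.

Let us take the bond at the vinyl-bearing carbon. The optimised structure has C9-C7 at 2.54 Å at the transition state. The forecast of 2.45 Å for C9-C7 is 0.09 Å shorter than the calculated value and counts as a hit.

Now the bond at the methylene end. Here the same structure has C8-C4 at 2.26 Å. The forecast of 2.20 Å for C8-C4 is 0.06 Å shorter than the calculated value and counts as a hit.

For scale, we write beside these the finished ring, with C9-C7 at 1.56 Å at the product end of the path and C8-C4 at 1.53 Å.

How high is the pass? We need a convention for the energies, and it is this: energies are given in electronic energy with zero-point energy at ωB97X-D/def2-TZVP//B3LYP-D3(BJ)/def2-SVP in the gas phase and a barrier is counted from the complex of the two partners, unless something else is named. The calculation arrives at a barrier of 9.3 kcal/mol at ωB97X-D/def2-TZVP//B3LYP-D3(BJ)/def2-SVP in the gas phase, in electronic energy with zero-point energy, above the complex of the two partners. The blind forecast of 16.0 kcal/mol for the barrier in electronic energy with zero-point energy above the complex of the two partners at ωB97X-D/def2-TZVP//B3LYP-D3(BJ)/def2-SVP in the gas phase lies 6.7 kcal/mol over the calculated value.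

Beyond the saddle point, the whole step comes with a -55.6 kcal/mol reaction energy at ωB97X-D/def2-TZVP//B3LYP-D3(BJ)/def2-SVP in the gas phase, in electronic energy with zero-point energy, between the minima at the two ends of the path.

What does it cost to bring each partner into its shape at the pass? The electronic distortion energy of partner A at B3LYP-D3(BJ)/def2-SVP in the gas phase, 6.8 kcal/mol, and that of partner B, 6.9 kcal/mol, are about the same. Across the gap between them we write an electronic interaction energy of -16.2 kcal/mol between the two distorted partners at the transition state at B3LYP-D3(BJ)/def2-SVP in the gas phase.

For the electrons we need one more convention: by bond order is meant the Wiberg bond order in the IAO basis, by charge the IAO charge, at B3LYP-D3(BJ)/def2-SVP. Across the two partners, partner A has given up 0.12 e of charge at the transition state, and partner B has taken up 0.12 e of charge at the transition state.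

How far have the bonds come? For the new ones, the saddle point has a C9-C7 bond order of 0.22 at the transition state and a C8-C4 bond order of 0.33. Among the bonds already drawn in the partners, we find a C9-N3 bond order of 1.28, a C7-C4 bond order of 1.57 and an N3-C8 bond order of 1.29.

Let us put these on a common scale. C9-C7 stands at 21% of its change in bond order, and C8-C4 stands at 31% of its change in bond order. The two forming bonds have made 26% of their change in bond order on average, and the pair shows a synchronicity of 0.80 at the transition state.

That leaves us with the place of the saddle point along the path: the blind forecast that the transition state would be early holds: the transition state is early.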